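`C=C(c1ccccc1F)/[CH:1]=[CH:6]\[CH:9]=[CH:4]/[CH3:3]`

Notes on this step, from the drawing first. C3 is a terminal methyl carbon, it carries H3, and it hangs on C4. At the other end of the chain, C1 carries a vinyl group whose inner carbon bears a phenyl ring with fluorine ortho to the attachment. Between C3 and C1 lie the double bonds C4-C9 and C6-C1, joined by the single bond C9-C6.

Drawn out, the step is `C=C(c1ccccc1F)/[CH:1]=[CH:6]\[CH:9]=[CH:4]/[CH3:3]>>C=C(c1ccccc1F)[CH2:1]/[CH:6]=[CH:9]\[CH:4]=[CH2:3]`.

The step drawn here, read from left to right, is a [1,5]-sigmatropic hydrogen shift.

The new bond H3-C1 forms and H3-C3 breaks. C3-C4 and C9-C6 each rise to a double bond, while C4-C9 and C6-C1 each drop to a single bond.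

The forecaster reasoned that a hydrogen caught between two carbons in a bent geometry would carry an intrinsic cost and partly disrupt the pi system. It reasoned that the aryl-bearing vinyl group on C1 should delocalize the developing pentadienyl character and trim the barrier. The forecaster thought the arrangement of the triene would raise the reactant energy and push it toward a folded geometry close to the transition state. It expected a barrier somewhat below that of the unsubstituted case.

The forecaster reasoned that the new saturated centre at C1 would cut the aryl alkene off from the diene. It reasoned that the diene would also end in an unsubstituted methylene at C3. It thought both changes would cost energy, with relief in the triene and twisting in the reactant offsetting much of this. It expected a mildly uphill step.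

Numbers now. What follows is electronic energy at ωB97M-V/def2-TZVP on geometries from B3LYP-D3(BJ)/def2-SVP in the gas phase wherever nothing else is named, with each barrier counted from the reactant at its lowest located minimum.

The saddle point stands at a barrier of 40.4 kcal/mol in electronic energy above the reactant at its lowest located minimum at ωB97M-V/def2-TZVP//B3LYP-D3(BJ)/def2-SVP in the gas phase. As for the height of the climb, the blind forecast of 34.0 kcal/mol for the barrier in electronic energy above the reactant at its lowest located minimum at ωB97M-V/def2-TZVP//B3LYP-D3(BJ)/def2-SVP in the gas phase was 6.4 kcal/mol too low.

Now the other kinds of energy. Zero-point energy is the vibrational energy a molecule keeps even in its lowest state. With that term included, the calculation has a barrier of 37.5 kcal/mol in electronic energy with zero-point energy above the reactant at its lowest located minimum at ωB97M-V/def2-TZVP//B3LYP-D3(BJ)/def2-SVP in the gas phase.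

Enthalpy comes next, with a barrier of 36.6 kcal/mol in enthalpy above the reactant at its lowest located minimum at ωB97M-V/def2-TZVP//B3LYP-D3(BJ)/def2-SVP in the gas phase.

Free energy then brings a barrier of 38.9 kcal/mol in free energy (harmonic, 1 atm) above the reactant at its lowest located minimum at ωB97M-V/def2-TZVP//B3LYP-D3(BJ)/def2-SVP in the gas phase.

Changing the standard state gives a barrier of 38.9 kcal/mol in free energy (harmonic, 1 M) above the reactant at its lowest located minimum at ωB97M-V/def2-TZVP//B3LYP-D3(BJ)/def2-SVP in the gas phase.

The low-mode treatment gives a barrier of 38.5 kcal/mol in free energy (low modes after Grimme, 1 atm) above the reactant at its lowest located minimum at ωB97M-V/def2-TZVP//B3LYP-D3(BJ)/def2-SVP in the gas phase.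

Its counterpart for the other standard state is a barrier of 38.5 kcal/mol in free energy (low modes after Grimme, 1 M) above the reactant at its lowest located minimum at ωB97M-V/def2-TZVP//B3LYP-D3(BJ)/def2-SVP in the gas phase.

Last, where the step leads.

The step has a reaction energy of 1.6 kcal/mol in electronic energy between the minima at the two ends of the path at ωB97M-V/def2-TZVP//B3LYP-D3(BJ)/def2-SVP in the gas phase.

It also shows a reaction energy of 3.7 kcal/mol in electronic energy between the minima at the two ends of the path at B3LYP-D3(BJ)/def2-SVP in the gas phase.

The calculation adds a reaction energy of 1.3 kcal/mol in electronic energy between the separate, relaxed molecules of the two sides at ωB97M-V/def2-TZVP//B3LYP-D3(BJ)/def2-SVP in the gas phase.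

The blind forecast of 3.0 kcal/mol for the reaction energy in electronic energy between the separate, relaxed molecules of the two sides at ωB97M-V/def2-TZVP//B3LYP-D3(BJ)/def2-SVP in the gas phase was 1.7 kcal/mol too high, which counts as a hit.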